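How high is the barrier for this step, and what does its transition state look like?

Start with what the forecaster could see, and what it could not. The forecaster saw the drawn structures and the bonds that change, and it saw none of the calculated numbers. You can stand in the same place, with the step in front of you: `C[N:2]1[C:8](=[O:6])[C:9](=O)[C:4](Cl)=[C:1]1CC#N>>C/[N:2]=[C:1](\CC#N)[C:4](Cl)=[C:9]=O.[C-:8]#[O+:6]`. The step drawn here, read from left to right, is a loss of carbon monoxide from a pyrrole-2,3-dione to an imidoylketene.

Read the left side of the arrow slowly. The ring in `C[N:2]1[C:8](=[O:6])[C:9](=O)[C:4](Cl)=[C:1]1CC#N` has five atoms. N2 carries a methyl group and is bonded to C8 and to C1. C8 bears O6, and C9 next to it bears a second oxygen, which puts two carbonyl groups side by side. C4 carries the chlorine and is double-bonded to C1, and C1 carries the side chain with the cyano group.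

Now read across the arrow. Two bonds break, N2-C8 and C8-C9, and that sets C8 free with O6 as carbon monoxide, `[C-]#[O+]`. What remains is the open chain `C/[N:2]=[C:1](\CC#N)[C:4](Cl)=[C:9]=O`. In it N2-C1 rises to a double bond, C4-C1 drops to a single bond and C9-C4 rises to a double bond, while in the carbon monoxide C8-O6 rises to a triple bond.

The forecaster reasoned that a bond between two carbonyl carbons would be intrinsically weak. It expected the growing ketene and the chlorine on C4 to help that bond along, and it pictured C8-C9 stretched clearly past a normal single bond at the transition state. The forecaster judged that N2-C8 would keep its amide character and would resist stretching. It expected that bond to be only moderately lengthened at the transition state, with carbon monoxide pivoting off the nitrogen. The forecaster thought that two new strong pi bonds and the loss of the ring would partly offset the cost of the barrier. The forecaster concluded that one bond would be mostly broken at the transition state and the other only partly, and that the transition state would be central.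

Now to the calculation, one question at a time. The path has a single stage. Take the bond to nitrogen: the optimised structures have N2-C8 measuring 1.39 Å at the reactant end of the path and N2-C8 measuring 2.19 Å at the transition state. The forecast of 1.66 Å for N2-C8 came out 0.53 Å too short. The bond between the two carbonyl carbons shows C8-C9 measuring 1.57 Å at the reactant end of the path and C8-C9 measuring 2.33 Å at the transition state. The forecast of 2.05 Å for C8-C9 came out 0.28 Å too short.

Then comes the energy. What follows is electronic energy at PBE0-D3(BJ)/def2-TZVP on geometries from B3LYP-D3(BJ)/def2-SVP in the gas phase, with each barrier counted from the reactant at its lowest located minimum, wherever nothing else is named. The step as a whole carries a reaction energy of 46.6 kcal/mol in electronic energy between the separate, relaxed molecules of the two sides at PBE0-D3(BJ)/def2-TZVP//B3LYP-D3(BJ)/def2-SVP in the gas phase. For the climb itself, the barrier in electronic energy above the reactant at its lowest located minimum in the gas phase, always with the saddle point and the minima on both sides as optimised at B3LYP-D3(BJ)/def2-SVP, comes to 49.2 kcal/mol at B3LYP-D3(BJ)/def2-SVP, 57.9 kcal/mol at PBE0-D3(BJ)/def2-SVP, 55.8 kcal/mol at ωB97X-D/def2-SVP, 50.6 kcal/mol at ωB97X-D/def2-TZVP and 53.4 kcal/mol at PBE0-D3(BJ)/def2-TZVP. The blind forecast of 35.0 kcal/mol for the barrier in electronic energy above the reactant at its lowest located minimum at PBE0-D3(BJ)/def2-TZVP//B3LYP-D3(BJ)/def2-SVP in the gas phase came out 18.4 kcal/mol too low.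

That leaves the look of the transition state, and for this we need one definition: by bond order is meant the Wiberg bond order in the IAO basis, by charge the IAO charge, at B3LYP-D3(BJ)/def2-SVP. The saddle point has a single imaginary frequency of 193i cm-1. Of the stretching of the two breaking bonds in the imaginary mode, N2-C8 makes up 40%, and of the stretching of the two breaking bonds in the imaginary mode, C8-C9 makes up 60%. The two breaking bonds show an N2-C8 bond order of 0.25 at the transition state and a C8-C9 bond order of 0.20. Around the ring the same structure has an N2-C1 bond order of 1.74, a C9-C4 bond order of 1.48 and a C4-C1 bond order of 1.12. The departing carbon monoxide shows a C8-O6 bond order of 2.37.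

The charges are worth reading atom by atom. The reactant has a charge of 0.38 e on C8 at the reactant end of the path, and the saddle point has a charge of 0.18 e on C8 at the transition state. Its neighbour starts with a charge of 0.31 e on C9 at the reactant end of the path and reaches a charge of 0.44 e on C9 at the transition state. The nitrogen starts with a charge of -0.16 e on N2 at the reactant end of the path and reaches a charge of -0.23 e on N2 at the transition state.

Now set the saddle point against the two ends of the path: N2-C8 stands at 80% of its change in bond order, and C8-C9 stands at 77% of its change in bond order. The two bonds are more evenly broken than in the forecast, which had one mostly broken and the other only partly. On average the two breaking bonds stand at 78% of their change in bond order. The blind forecast that the transition state would be central does not hold: the saddle point is late. On the same geometries the more reliable ωB97M-V/def2-TZVP gives this step a barrier of 46.9 kcal/mol and a reaction energy of +35.3 kcal/mol.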